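The frontier orbital energies of the two molecules in `COC[N:3]=[N+:4]=[N-:5].c1cc(C[C:8]#[CH:6])co1>>COC[n:3]1[n:4][n:5][cH:6][c:8]1Cc1ccoc1` are the place to begin, and partner A is `COC[N:3]=[N+:4]=[N-:5]`, which bears N3, N4 and N5, and partner B is `[CH:6]#[C:8]Cc1ccoc1`, which bears C6 and C8. The calculation places the HOMO of partner A at -7.3 eV at B3LYP-D3(BJ)/def2-SVP and the LUMO of partner A at -0.8 eV at B3LYP-D3(BJ)/def2-SVP. The second molecule has the HOMO of partner B at -6.3 eV at B3LYP-D3(BJ)/def2-SVP and the LUMO of partner B at 0.2 eV at B3LYP-D3(BJ)/def2-SVP. Which filled orbital lies closer to the empty orbital of the other molecule? The gap from the HOMO of partner A to the LUMO of partner B at B3LYP-D3(BJ)/def2-SVP, 7.5 eV, is larger than the gap from the HOMO of partner B to the LUMO of partner A at B3LYP-D3(BJ)/def2-SVP, 5.5 eV.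

The step drawn here, read from left to right, is a 1,3-dipolar cycloaddition of an azide to an alkyne.

The drawn structures show what has to happen. N3 carries the methoxymethyl group and N5 is the terminal nitrogen of the azide. C6 is the alkyne carbon that bears hydrogen, and C8 is the alkyne carbon that bears the methylene link to the furan ring. Two bonds form, N3-C8 and N5-C6. The product holds a new five-membered ring of three nitrogens and two carbons. Three questions are open. How far has each new bond come at the saddle point? Which partner gives up electrons on the way there? How high is the climb?

The saddle point, with a single imaginary frequency of 421i cm-1, has lengths of 2.21 Å for N3-C8 and 2.12 Å for N5-C6 at the transition state. The closed ring has an N3-C8 distance of 1.37 Å at the product end of the path and an N5-C6 distance of 1.36 Å. In the next sentences, by bond order is meant the Wiberg bond order in the IAO basis, by charge the IAO charge, at B3LYP-D3(BJ)/def2-SVP. The new bonds stand at an N3-C8 bond order of 0.26 at the transition state and an N5-C6 bond order of 0.33. Inside the partners, the optimised structure has an N4-N5 bond order of 2.10 and a C8-C6 bond order of 2.53. N3-C8 has covered 21% of the way to its product bond order, and N5-C6 has covered 24% of the way to its product bond order. At the transition state, N5-C6 and N3-C8 are about equally far along. This is an early transition state, and the path has a single stage.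

As for the flow of electrons, partner B has given up 0.03 e of charge at the transition state, and partner A has taken up 0.03 e of charge at the transition state.

The height of the climb remains. What follows is electronic energy at ωB97M-V/def2-TZVP on geometries from B3LYP-D3(BJ)/def2-SVP in the gas phase, with each barrier counted from the complex of the two partners, wherever nothing else is named. In the calculation, the two partners face a 24.1 kcal/mol barrier at ωB97M-V/def2-TZVP//B3LYP-D3(BJ)/def2-SVP in the gas phase, in electronic energy, above the complex of the two partners. The computed path ends with a reaction energy of -66.9 kcal/mol at ωB97M-V/def2-TZVP//B3LYP-D3(BJ)/def2-SVP in the gas phase, in electronic energy, between the minima at the two ends of the path.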